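Two bonds have to be made in `C1C[N+:7]([O-:1])=[CH:6]C1.C[C:9]#[C:5]C1CCC1>>C[C:9]1=[C:5](C2CCC2)[C@H:6]2CCC[N:7]2[O:1]1`: C6-C5 and O1-C9. As drawn, no bond is broken outright. In the five-membered ring of `[O-:1][N+:7]1=[CH:6]CCC1`, C6 is doubly bonded to N7, and N7 carries O1, with a formal positive charge on N7 and a formal negative charge on O1. In `C[C:9]#[C:5]C1CCC1`, C5 and C9 share a triple bond; C5 bears the cyclobutyl ring and C9 the methyl group. In `C[C:9]1=[C:5](C2CCC2)[C@H:6]2CCC[N:7]2[O:1]1`, C6-N7 has dropped to a single bond and C5-C9 is a double bond, with the methyl group still on C9, now joined to O1, and the cyclobutyl ring still on C5, now joined to C6.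

As drawn, from left to right, this step is a 1,3-dipolar cycloaddition of a nitrone to an alkyne. At the saddle point the reacting atoms form a ring of five atoms. The saddle point and the minima on both sides were optimised at B3LYP-D3(BJ)/def2-SVP in the gas phase, and every other level in this discussion is a single point on those geometries. What does each change of level do to this barrier? How high is the barrier at each level? What is the reaction energy at each level?

Throughout this discussion, unless something else is named, barriers are counted from the separated molecules and given in electronic energy, in the gas phase, at B3LYP-D3(BJ)/def2-SVP. What does the dispersion term do to the barrier? At B3LYP-D3(BJ)/def2-SVP, in electronic energy, the D3(BJ) dispersion term lowers the barrier, counted from the separated molecules, by 9.3 kcal/mol. Two further levels remain. Taking the first of these, in electronic energy in the gas phase, the change from B3LYP-D3(BJ)/def2-SVP to PBE0-D3(BJ)/def2-TZVP//B3LYP-D3(BJ)/def2-SVP raises the barrier, counted from the separated molecules, by 3.3 kcal/mol. For the second, in electronic energy in the gas phase, the change from B3LYP-D3(BJ)/def2-SVP to ωB97X-D/def2-TZVP//B3LYP-D3(BJ)/def2-SVP raises the barrier, counted from the separated molecules, by 6.9 kcal/mol.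

These shifts leave open how high the barrier stands at any one level. How high is it, then, level by level? Keeping the structures of the saddle point and of the minima on both sides as B3LYP-D3(BJ)/def2-SVP gave them, the barrier in electronic energy above the separated molecules in the gas phase is 9.5 kcal/mol at B3LYP-D3(BJ)/def2-SVP, 18.8 kcal/mol at B3LYP/def2-SVP, 12.8 kcal/mol at PBE0-D3(BJ)/def2-TZVP and 16.4 kcal/mol at ωB97X-D/def2-TZVP. These four values belong to this one saddle point, and the question of which level is right lies beyond what they show.

Now the reaction energy, for the whole step from the two starting molecules to the bicyclic product. The step from `[O-][N+]1=CCCC1` and `CC#CC1CCC1` to `CC1=C(C2CCC2)[C@H]2CCCN2O1` has a reaction energy of -47.4 kcal/mol in electronic energy between the separate, relaxed molecules of the two sides at B3LYP-D3(BJ)/def2-SVP in the gas phase. Next, in the same order of levels, comes a reaction energy of -38.3 kcal/mol in electronic energy between the separate, relaxed molecules of the two sides at B3LYP/def2-SVP//B3LYP-D3(BJ)/def2-SVP in the gas phase. The third entry is a reaction energy of -48.4 kcal/mol in electronic energy between the separate, relaxed molecules of the two sides at PBE0-D3(BJ)/def2-TZVP//B3LYP-D3(BJ)/def2-SVP in the gas phase. The fourth is a reaction energy of -46.2 kcal/mol in electronic energy between the separate, relaxed molecules of the two sides at ωB97X-D/def2-TZVP//B3LYP-D3(BJ)/def2-SVP in the gas phase.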